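`C[C:9](C)=[N:4][CH:3]=[C:1](N)N`

Student: If I quote a barrier for this ring closure, how much does the number depend on the level I quote it at?

Tutor: Start with the ring of atoms in which the bonds change. At the saddle point the reacting atoms C1, C3, N4 and C9 form a ring of four atoms. Now read the open chain, `C[C:9](C)=[N:4][CH:3]=[C:1](N)N`. C9 carries two methyl groups and is doubly bonded to N4. N4 is singly bonded to C3, which carries one hydrogen. C3 is doubly bonded to C1, and C1 carries two amino groups. The two ends of this chain of four atoms are C1 and C9, and in the product `C[C:9]1(C)[N:4]=[CH:3][C:1]1(N)N` they are joined.

Going through the bonds one at a time: C1-C9 forms. C1-C3 drops to a single bond. C3-N4 rises to a double bond. C9-N4 drops to a single bond. The methyl groups stay on C9 and the amino groups stay on C1.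

The saddle point and the minima on both sides of it were optimised at B3LYP-D3(BJ)/def2-SVP, and each further level is a single point on those geometries. That leaves your question in a sharper form. What does the barrier do when the same functional and basis set are used without the correction term? What does it do on going to each of the two levels with the other basis set? Before any energy, the convention: energies are given in electronic energy at B3LYP-D3(BJ)/def2-SVP in the gas phase, unless something else is named, and a barrier is counted from the minimum at the reactant end of the path.

Take the shifts one level after another, starting with the level whose name stands closest to the geometry's own. The calculation finds that, in electronic energy in the gas phase, the change from B3LYP-D3(BJ)/def2-SVP to B3LYP/def2-SVP//B3LYP-D3(BJ)/def2-SVP raises the barrier, counted from the minimum at the reactant end of the path, by 1.1 kcal/mol.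

Next comes a level with a different functional and a different basis set. Here the calculation finds that, in electronic energy in the gas phase, the change from B3LYP-D3(BJ)/def2-SVP to M06-2X/def2-TZVP//B3LYP-D3(BJ)/def2-SVP raises the barrier, counted from the minimum at the reactant end of the path, by 2.0 kcal/mol.

The remaining level shares that basis set. For it the calculation finds that, in electronic energy in the gas phase, the change from B3LYP-D3(BJ)/def2-SVP to ωB97M-V/def2-TZVP//B3LYP-D3(BJ)/def2-SVP moves the barrier, counted from the minimum at the reactant end of the path, by 0.3 kcal/mol, which counts as about the same.

Now the barriers themselves, in the same order of levels. According to the calculation, on the geometries optimised at B3LYP-D3(BJ)/def2-SVP, the saddle point's and those of the minima on both sides, the barrier in electronic energy above the minimum at the reactant end of the path in the gas phase comes to 44.7 kcal/mol at B3LYP-D3(BJ)/def2-SVP, 45.8 kcal/mol at B3LYP/def2-SVP, 46.7 kcal/mol at M06-2X/def2-TZVP and 44.4 kcal/mol at ωB97M-V/def2-TZVP.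

You also asked nothing yet about the other end of the path, so how does the closed ring stand against the open chain? At the geometry's own level the calculation gives a reaction energy of 17.3 kcal/mol in electronic energy between the minima at the two ends of the path at B3LYP-D3(BJ)/def2-SVP in the gas phase. Leaving out the correction term gives a reaction energy of 18.4 kcal/mol in electronic energy between the minima at the two ends of the path at B3LYP/def2-SVP//B3LYP-D3(BJ)/def2-SVP in the gas phase. The next level gives a reaction energy of 13.5 kcal/mol in electronic energy between the minima at the two ends of the path at M06-2X/def2-TZVP//B3LYP-D3(BJ)/def2-SVP in the gas phase. The remaining level gives a reaction energy of 10.0 kcal/mol in electronic energy between the minima at the two ends of the path at ωB97M-V/def2-TZVP//B3LYP-D3(BJ)/def2-SVP in the gas phase.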